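Let us start with what is drawn on the board: `Brc1ccc([C:8]([O:3][CH2:7][CH:9]=[CH2:2])=[CH2:6])cc1`. C8 carries the bromophenyl ring, the ether oxygen O3 and the terminal methylene C6. O3 is tied on its other side to the methylene C7, which is joined to C9, and C9 is joined to the terminal methylene C2. The bromine sits at the opposite end of the ring from C8.

Going to `Brc1ccc([C:8](=[O:3])[CH2:6][CH2:2][CH:9]=[CH2:7])cc1`, we can list what has to happen. C6-C2 forms. O3-C7 breaks. C8-O3 rises to a double bond, and C7-C9 rises to a double bond. C6-C8 drops to a single bond, and C9-C2 drops to a single bond. At the saddle point the reacting atoms form a ring of six, and the shape we are looking at is the boat.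

What would one say with no program at hand? The forecaster reasoned that trading a carbon-carbon double bond and a carbon-oxygen single bond for a carbonyl and a carbon-carbon single bond should pay well. It thought that the aryl ketone in the product would add a little on top. For the climb, the forecaster reasoned from the unsubstituted parent ether passing through a chair. It thought that the aryl group on C8 would ease that climb somewhat, and that the remote bromine would change next to nothing. The forecaster argued that a boat should cost extra over a chair where no ring forces the boat, so it expected the boat to sit above its chair estimate.

Now we need energies, and a convention for them: what follows is electronic energy at ωB97M-V/def2-TZVP on geometries from B3LYP-D3(BJ)/def2-SVP in the gas phase wherever nothing else is named, with each barrier counted from the reactant at its lowest located minimum. For this saddle point we arrive at a barrier in electronic energy above the reactant at its lowest located minimum at ωB97M-V/def2-TZVP//B3LYP-D3(BJ)/def2-SVP in the gas phase that comes to 33.8 kcal/mol. On the height of the climb, the blind forecast of 31.0 kcal/mol for the barrier in electronic energy above the reactant at its lowest located minimum at ωB97M-V/def2-TZVP//B3LYP-D3(BJ)/def2-SVP in the gas phase lies 2.8 kcal/mol under the calculated value. The blind forecast of -21.0 kcal/mol for the reaction energy in electronic energy between the separate, relaxed molecules of the two sides at ωB97M-V/def2-TZVP//B3LYP-D3(BJ)/def2-SVP in the gas phase lies 0.1 kcal/mol under the calculated value and counts as a hit.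

From where do we count? The path itself ends in a minimum of its own on the reactant side, and from there we have a barrier in electronic energy above the minimum at the reactant end of the path at ωB97M-V/def2-TZVP//B3LYP-D3(BJ)/def2-SVP in the gas phase that comes to 33.0 kcal/mol.

Next we keep the geometries and change the level: with the saddle point and the minima on both sides kept as optimised at B3LYP-D3(BJ)/def2-SVP, the barrier in electronic energy above the reactant at its lowest located minimum in the gas phase comes to 27.8 kcal/mol at B3LYP-D3(BJ)/def2-SVP, 26.8 kcal/mol at B3LYP-D3(BJ)/def2-TZVP, 34.3 kcal/mol at M06-2X/6-31G(d), 34.9 kcal/mol at M06-2X/def2-TZVP and 33.8 kcal/mol at ωB97M-V/def2-TZVP. Against the geometry's own level, going from B3LYP-D3(BJ)/def2-SVP to M06-2X/6-31G(d)//B3LYP-D3(BJ)/def2-SVP, in electronic energy in the gas phase, raises the barrier, counted from the reactant at its lowest located minimum, by 6.5 kcal/mol. With the other basis, going from B3LYP-D3(BJ)/def2-SVP to M06-2X/def2-TZVP//B3LYP-D3(BJ)/def2-SVP, in electronic energy in the gas phase, raises the barrier, counted from the reactant at its lowest located minimum, by 7.1 kcal/mol.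

The medium comes at the end. For acetonitrile, going from the gas phase to a conductor-like polarizable continuum model of acetonitrile at B3LYP-D3(BJ)/def2-SVP, in electronic energy, lowers the barrier, counted from the reactant at its lowest located minimum, by 1.4 kcal/mol, and going from the gas phase to the SMD (solvation model based on density) continuum model of acetonitrile at B3LYP-D3(BJ)/def2-SVP, in electronic energy, lowers the barrier, counted from the reactant at its lowest located minimum, by 1.3 kcal/mol. For toluene, going from the gas phase to a conductor-like polarizable continuum model of toluene at B3LYP-D3(BJ)/def2-SVP, in electronic energy, moves the barrier, counted from the reactant at its lowest located minimum, by 0.7 kcal/mol, which counts as about the same, and going from the gas phase to the SMD (solvation model based on density) continuum model of toluene at B3LYP-D3(BJ)/def2-SVP, in electronic energy, moves the barrier, counted from the reactant at its lowest located minimum, by 0.8 kcal/mol, which counts as about the same.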